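`CC(=O)[C:6](/[CH:8]=[N:4]/C)=[N+:3]=[N-:5]`

An acetyl group and the diazo nitrogen N3 sit on C6, a methyl group sits on N4, and C8 carries one hydrogen, in the step `CC(=O)[C:6](/[CH:8]=[N:4]/C)=[N+:3]=[N-:5]>>CC(=O)[c:6]1[cH:8][n:4](C)[n:5][n:3]1`.

The step drawn here, read from left to right, is a ring closure of an alpha-diazoimine to a 1,2,3-triazole.

What are the reacting ends of the reactant? Five atoms run in a chain: N5, N3, C6, C8, N4. N5 is the terminal nitrogen of the diazo group and bears the formal negative charge, N3 bears the formal positive charge, and N4 is the imine nitrogen, double-bonded to C8.

What does the product look like? The triazole bears no formal charges, and its five-membered ring runs C6, C8, N4, N5, N3.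

Which bonds change? N4-N5 forms and closes the ring. C8-C6, a single bond in the reactant, gains double-bond character. N4-C8, C6-N3 and N3-N5, all drawn double in the reactant, stand as ring bonds in the triazole.

A barrier is counted from the reactant at its lowest located minimum; every barrier here is an electronic energy at B3LYP-D3(BJ)/def2-SVP; the structures are the gas-phase ones throughout, and a solvent model is laid on them in single-point calculations. The barrier of this step is 6.9 kcal/mol in a conductor-like polarizable continuum model of acetonitrile, 6.5 kcal/mol in the SMD (solvation model based on density) continuum model of acetonitrile; the shift with the change of model is -0.4 kcal/mol. Looking at all 92 counted steps of this class, a median shift of -0.6 kcal/mol is found, and a span of -0.7 kcal/mol to -0.4 kcal/mol for eight of ten; this step belongs to those counted and lies at the upper edge of that span. As for a further step of this class, the class's rule gives that step's barrier in the SMD model of acetonitrile as the one in the conductor-like model of acetonitrile less 0.6 kcal/mol; the margin on that is 0.2 kcal/mol, the span's greatest distance from the median; the margin is as wide as the shift scatters in the class and says nothing of a model's accuracy. With this step's own numbers the rule reads 6.9 kcal/mol less 0.6 kcal/mol, or 6.3 kcal/mol, beside 6.5 kcal/mol computed in the SMD model of acetonitrile, a distance of 0.2 kcal/mol, inside the margin; without the 0.6 kcal/mol of the rule the gap is 0.4 kcal/mol.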